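Two bonds have to be made in `C1CC12[CH:2]=[CH:6][CH:5]=[CH:4]2.C/[N:9]=[CH:1]/C1CC1>>C[N:9]1[C@@H:4]2C3(CC3)[C@@H:2]([CH:6]=[CH:5]2)[C@H:1]1C1CC1`: C2-C1 and C4-N9. The first of these joins carbon to carbon and the second joins carbon to nitrogen, so the two new bonds are of different kinds. The diene `C1CC12[CH:2]=[CH:6][CH:5]=[CH:4]2` holds its double bonds C2-C6 and C5-C4 in a five-membered ring, where a spiro carbon links C2 to C4 and carries a cyclopropane ring. The imine `C/[N:9]=[CH:1]/C1CC1` brings the double bond C1-N9, with a cyclopropyl group on C1 and a methyl group on N9. No single bond of either molecule has to be cleaved. C2-C6 drops to a single bond, C5-C4 drops to a single bond and C1-N9 drops to a single bond, while C6-C5 rises to a double bond. The product is a bicycle in which C2 and C4 are linked by three bridges: the spiro carbon, the pair C6 and C5, and the pair C1 and N9.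

The fork lies in the approach alone, endo or exo. On both paths the same atoms pair up, C2 with C1 and C4 with N9, and the reacting atoms form a ring of six atoms at the transition state. The reference group for the two names is the cyclopropyl group. The endo path leads to `CN1[C@H](C2CC2)[C@@H]2C=C[C@H]1C21CC1` and the exo path leads to `CN1[C@H](C2CC2)[C@H]2C=C[C@@H]1C21CC1`. What barrier does each path have? How far have the two new bonds come at each transition state, and are they equally far along? How do the two products compare in energy?

Throughout, the bond orders are of Wiberg's kind, in the IAO basis and the charges are IAO charges, at B3LYP-D3(BJ)/def2-SVP. As for the position of the saddle points along the paths, the transition state is central in both paths. Energies enter at this point, and the setting, unless another is named: electronic energy, ωB97M-V/def2-TZVP//B3LYP-D3(BJ)/def2-SVP, the gas phase, with a barrier measured from the separated molecules. For the two rival transition states, from the exo path to the endo path the barrier in electronic energy above the separated molecules at ωB97M-V/def2-TZVP//B3LYP-D3(BJ)/def2-SVP in the gas phase goes up by 3.4 kcal/mol, from 28.2 kcal/mol to 31.6 kcal/mol. In the calculation, the exo path is favoured over the endo path, of the paths computed.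

What sets the two transition states apart? The two paths are about the same in the mean share of their change in bond order that the two forming bonds have made, the charge on C2, the charge on C4, the charge on C1 and the charge on N9, all at the transition state. The paths part in the balance between the two forming bonds. The synchronicity at the exo transition state, 0.99, is larger than that at the endo transition state, 0.93. On the exo path, C4-N9 and C2-C1 are about equally far along at the exo transition state.

Turning from the saddle points to the two products, the reaction energy in electronic energy between the separate, relaxed molecules of the two sides at ωB97M-V/def2-TZVP//B3LYP-D3(BJ)/def2-SVP in the gas phase on the endo path, -10.8 kcal/mol, is higher than that on the exo path, -12.5 kcal/mol. The barriers can also be read at the geometry's own level: the barrier in electronic energy above the separated molecules at B3LYP-D3(BJ)/def2-SVP in the gas phase on the exo path, 23.9 kcal/mol, is lower than that on the endo path, 27.3 kcal/mol.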